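Notes to self on the vinyl transfer between `C=CC(N)O` and `C=N`. What the forecaster could see: the drawn structures of both reactants and both products, and the list of bonds that change. What it could not see: any length, bond order or energy from the calculation.

The drawn reaction is `[NH:3]=[CH2:7].C=[CH:6][CH:9](N)[OH:1]>>C=[CH:6][CH2:7][NH2:3].N[CH:9]=[O:1]`. C7-C6 forms and N3-H1 forms. C6-C9 breaks and H1-O1 breaks. In the reactant C9 carries the hydroxyl group, an amino group and the vinyl carbon C6. In the products C6 sits on C7 in `C=[CH:6][CH2:7][NH2:3]`, and C9 and O1 belong to `N[CH:9]=[O:1]`. The reacting atoms C6, C7, N3, H1, O1 and C9 form a ring of six atoms at the transition state.

Now the forecast. The forecaster reasoned that C6 has to be bonded to two partners at once while keeping its double bond to the terminal carbon. It expected this bridging carbon to pinch the ring, and it expected the barrier to be costly for that reason. The forecaster thought that O1 would give up H1 readily to the imine nitrogen. It expected negative character on O1 to push the carbon-carbon cleavage, and it expected H1-O1 to be only somewhat elongated at the saddle point. The forecaster argued that the stabilised amide product should put the product side well below the reactants, so that the transition state should not be late. It also reasoned that the cyclic arrangement would keep C6-C9 considerably stretched. Weighing these pulls, the forecaster concluded that the transition state would be central.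

The saddle point and the energies are the RGD1 data set's: electronic energies at B3LYP-D3/TZVP in the gas phase, each side as the set optimised it, each molecule on its own. The set assigned the saddle point to this reaction with a trained classifier and reports no path followed from it at a DFT level. Bond orders (Wiberg, IAO basis) and IAO charges are ours, at B3LYP-D3(BJ)/def2-SVP on the set's geometries.

Geometry comes before energies. For the breaking carbon-carbon bond the optimised saddle point has C6-C9 at 1.84 Å at the transition state. The forecast of 2.05 Å for C6-C9 is 0.21 Å longer than the calculated value. The new carbon-carbon contact across the ring shows C7-C6 at 2.12 Å. On the hydrogen side of the ring the structure has H1-O1 at 1.40 Å. For this bond, the forecast of 1.15 Å for H1-O1 is 0.25 Å shorter than the calculated value. The partner bond to nitrogen shows N3-H1 at 1.13 Å.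

Next question: how far has each bond come in bond order? For the two bonds at carbon: C7-C6 has made 37% of its change in bond order, and C6-C9 has made 38% of its change in bond order. For the two bonds at hydrogen: N3-H1 has made 67% of its change in bond order, and H1-O1 has made 68% of its change in bond order. Setting the forming pair side by side, N3-H1 is further along than C7-C6 at the transition state. Within the breaking pair, the bond order of C6-C9 at the transition state, 0.61, is larger than that of H1-O1, 0.27. Over the whole set, on average the four forming and breaking bonds stand at 53% of their change in bond order at the transition state. On where the saddle point sits: the blind forecast that the transition state would be central holds: the saddle point is central.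

Energies close these notes. The two sides are separated by a -26.8 kcal/mol reaction energy. The way back has a 67.1 kcal/mol reverse barrier above the separate products. In the forward direction the calculation finds a barrier of 40.3 kcal/mol above the separate reactants. The blind forecast of 38.0 kcal/mol for the barrier lies 2.3 kcal/mol under the calculated value. A second calculation, at the more reliable ωB97M-V/def2-TZVP//B3LYP-D3(BJ)/def2-SVP and with each molecule at its lowest located minimum, gives this step a forward barrier of 48.7 kcal/mol.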